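Notes to self on what "the barrier" means for this cycloaddition. Start with the drawings. The dipole `C[CH:3]=[N+:1]=[N-:8]` has a methyl group on C3, with N1 in the middle and N8 at the open end. The alkene `CC(=O)O[CH:2]=[C:4](C)C` carries the acetoxy oxygen and one hydrogen on C2, and two methyl groups on C4. In the product `CC(=O)O[C@@H:2]1[N:8]=[N:1][C@H:3](C)[C:4]1(C)C` a five-membered ring has closed. C3-C4 forms and N8-C2 forms, two new bonds in the same step.

Guessing from structures alone, the forecaster reasoned that the electronic pairing of this dipole with an oxygen-bearing alkene is a poor one. It reasoned that the main frontier interaction should therefore be weak. The methyl groups around the new carbon-carbon bond were expected to push the climb up further. For the reaction energy the forecaster argued that trading pi bonds for two sigma bonds should release a lot of energy, and it thought that the quaternary carbon next to a methyl-bearing ring carbon would take a little of that back.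

Convention before any energy: barriers are counted from the separated molecules; unless something else is named they are given in electronic energy, in the gas phase, at ωB97M-V/def2-TZVP//B3LYP-D3(BJ)/def2-SVP. For the saddle point the calculation gives a barrier of 19.8 kcal/mol in electronic energy above the separated molecules at ωB97M-V/def2-TZVP//B3LYP-D3(BJ)/def2-SVP in the gas phase. On the height of the climb, the blind forecast of 22.0 kcal/mol for the barrier in electronic energy above the separated molecules at ωB97M-V/def2-TZVP//B3LYP-D3(BJ)/def2-SVP in the gas phase lies 2.2 kcal/mol over the calculated value. Across the whole step comes a -40.1 kcal/mol reaction energy in electronic energy between the separate, relaxed molecules of the two sides at ωB97M-V/def2-TZVP//B3LYP-D3(BJ)/def2-SVP in the gas phase. The blind forecast of -38.0 kcal/mol for the reaction energy in electronic energy between the separate, relaxed molecules of the two sides at ωB97M-V/def2-TZVP//B3LYP-D3(BJ)/def2-SVP in the gas phase lies 2.1 kcal/mol over the calculated value.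

Now the starting point of the count. The two partners can form a complex on the way in, and the same saddle point then shows a barrier of 24.1 kcal/mol in electronic energy above the complex of the two partners at ωB97M-V/def2-TZVP//B3LYP-D3(BJ)/def2-SVP in the gas phase. At the geometry's own level, counted from the complex of the two partners the barrier in electronic energy at B3LYP-D3(BJ)/def2-SVP in the gas phase is 6.3 kcal/mol higher than counted from the separated molecules. One caution: in a basis of this size each partner borrows the other's basis functions once the two are close, which lowers the complex and the transition state by a few kcal/mol against the separated molecules (basis-set superposition).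

Next, the level of theory on fixed geometries: keeping the structures of the saddle point and of the minima on both sides as B3LYP-D3(BJ)/def2-SVP gave them, the barrier in electronic energy above the separated molecules in the gas phase is 15.8 kcal/mol at B3LYP-D3(BJ)/def2-SVP, 25.7 kcal/mol at B3LYP/6-31G(d), 16.9 kcal/mol at M06-2X/6-31G(d), 19.8 kcal/mol at ωB97X-D/6-311+G(d,p) and 19.8 kcal/mol at ωB97M-V/def2-TZVP. The shifts are worth noting one by one. Set against B3LYP-D3(BJ)/def2-SVP, B3LYP/6-31G(d)//B3LYP-D3(BJ)/def2-SVP raises the barrier, counted from the separated molecules, by 9.9 kcal/mol, both in electronic energy in the gas phase. Set against B3LYP-D3(BJ)/def2-SVP, M06-2X/6-31G(d)//B3LYP-D3(BJ)/def2-SVP raises the barrier, counted from the separated molecules, by 1.1 kcal/mol, both in electronic energy in the gas phase. Set against B3LYP-D3(BJ)/def2-SVP, ωB97X-D/6-311+G(d,p)//B3LYP-D3(BJ)/def2-SVP raises the barrier, counted from the separated molecules, by 4.0 kcal/mol, both in electronic energy in the gas phase.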